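`C[C@@H]1CC[C@@H]2[C@@H](C)C[C@@H](C(=O)/C=C\O)[C@]2(O)[C:3]1=[O:6].[IrH+:5]<-1<-2<-3<-45(<-[NH:7](CC[O:4]5)C)<-[cH]5[cH-]4[cH]1[cH]3[cH]52`

Start with the organic partner: a ketone whose carbonyl carbon C3 sits in a six-membered ring fused to a five-membered ring, with a hydroxyl group on a neighbouring ring carbon, and O6 carries no bond to iridium. Here is the whole step. `C[C@@H]1CC[C@@H]2[C@@H](C)C[C@@H](C(=O)/C=C\O)[C@]2(O)[C:3]1=[O:6].[IrH+:5]<-1<-2<-3<-45(<-[NH:7](CC[O:4]5)C)<-[cH]5[cH-]4[cH]1[cH]3[cH]52>>C[C@@H]1CC[C@@H]2[C@@H](C)C[C@@H](C(=O)/C=C\O)[C@]2(O)[C@@H:3]1[OH:6].[Ir+:5]<-1<-2<-3<-45([O:4]CC[N:7]5C)<-[cH-]5[cH]1[cH]4[cH]3[cH]52`. The step is the reduction of a carbonyl group by an iridium hydride and the amine bound beside it. The two drawn molecules make up one complex at the start and at the end. Behind both energies and geometries stands the neural network potential OrbMol v2. An arrow in the drawing marks a ligand atom that lends electrons to the metal, and neighbouring carbons with arrows are held side-on as one unit. What sits on the metal? In the starting complex Ir5 holds cyclopentadienyl and an amino alkoxide. An ethylene chain joins N7 to O4, closing a five-membered ring with Ir5, and a methyl group sits on N7. The whole is neutral, as the charges drawn on the metal and on its ring cancel. In the drawing C3-H5 and O6-H7 form, and Ir5-H5 and N7-H7 break.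

The forecaster was given the drawing, the kind of step, the method and a note on the starting form, but no number. The forecaster pictured one concerted delivery, with H5 passing from iridium to C3 as H7 passed from N7 to O6, and the ketone kept off the metal. It took the cyclopentadienyl ring for an electron-rich spectator that made the hydride more reactive. It reasoned that the alkoxide arm helped twice, with O4 first pushing electron density onto iridium and then joining the new amido nitrogen in feeding the emptied metal site. It judged the ketone activated by the neighbouring hydroxyl-bearing carbon, yet crowded by that carbon and the ring, with an internal hydrogen bond to O6 to weaken, and it let these effects offset one another into a modest barrier. It counted the strong new bonds to carbon and oxygen as nearly paying for the broken ones, while hydrogen bonding of the new alcohol tipped the step slightly downhill. It pictured a moderately early, asynchronous saddle with hydride transfer leading.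

What did the calculation find? The hydride still bridges metal and carbon at the transition state, nearer to carbon, while the proton is on the move. How far has the hydride moved from the metal? Ir5-H5 moves from 1.58 Å at the outset to 1.83 Å at the top. The forecast of 1.72 Å for Ir5-H5 in the transition state lay 0.11 Å too short. And the proton? At the outset N7-H7 is 1.02 Å, at the top 1.23 Å. At the top the angle N7-H7-O6 comes to 167°. Now look at the new bond to carbon. C3-H5 is 1.23 Å at the top and 1.09 Å at the finish. For C3-H5 in the transition state the guess was 1.60 Å, 0.37 Å too long. At the finish O6-H7 measures 0.97 Å. The saddle-point length of O6-H7 is left out, as the method fixes it less well. O6-C3 measures 1.33 Å at the top, against 1.21 Å at the outset and 1.42 Å at the finish. Ir5-N7 measures 2.09 Å at the top, against 2.13 Å at the outset and 1.94 Å at the finish.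

OrbMol v2 imitates ωB97M-V/def2-TZVPD; a small network trained at that level on like steps corrected its electronic energies. Ir5-O4 is 2.07 Å at the outset, 2.02 Å at the top and 1.97 Å at the finish. The zero is the starting minimum, in gas-phase electronic energy. The step takes a climb of 20.0 kcal/mol to the saddle point. Just one starting arrangement and conformer of the partners was followed. The guess of 10.0 kcal/mol for the barrier lay 10.0 kcal/mol too low. Where does the finish sit? The end lies 2.1 kcal/mol above the start. The electronic energies hold no zero-point energy. The guess for the end minus the start, -4.0 kcal/mol, was 6.1 kcal/mol too low.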